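The three-atom partner `[CH:4]#[N+:7][NH-:2]` ends in C4, a carbon with one hydrogen, and in N2, a nitrogen with one hydrogen and a formal negative charge; the central N7 bears the formal positive charge and is triply bonded to C4. The alkene `O=[N+]([O-])/[CH:8]=[CH:6]/C1CC1` has a nitro group on C8 and a cyclopropyl group on C6, and these two groups stand trans across the double bond. Each end of the first molecule can meet each end of the second, so the fork has two branches. The nitro-bearing carbon at nitrogen path, `[CH:4]#[N+:7][NH-:2].O=[N+]([O-])/[CH:8]=[CH:6]/C1CC1>>O=[N+]([O-])[C@H:8]1[NH:2][N:7]=[CH:4][C@@H:6]1C1CC1`, makes the new bonds C4-C6 and N2-C8. The nitro-bearing carbon at carbon path, `[CH:4]#[N+:7][NH-:2].O=[N+]([O-])/[CH:8]=[CH:6]/C1CC1>>O=[N+]([O-])[C@@H:8]1[CH:4]=[N:7][NH:2][C@H:6]1C1CC1`, makes the new bonds C4-C8 and N2-C6. Both give a five-membered ring of N2, N7, C4, C6 and C8, and in both C6-C8 drops to a single bond. Both rings hold a double bond between C4 and N7. In `O=[N+]([O-])[C@H:8]1[NH:2][N:7]=[CH:4][C@@H:6]1C1CC1` the nitro-bearing C8 is bonded to N2 and the cyclopropyl-bearing C6 to C4; in `O=[N+]([O-])[C@@H:8]1[CH:4]=[N:7][NH:2][C@H:6]1C1CC1` C8 is bonded to C4 and C6 to N2.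

From these structures the forecaster reasoned that C4 would be the nucleophilic end of the three-atom partner. It reasoned that the nitrogen end would be less polarizable at the frontier. The forecaster expected the empty orbital of the alkene to be concentrated on C6 and away from the nitro group. The best match should then pair C4 with C6 and close N2 onto C8. The forecaster thought that negative charge could then build on C8, where the nitro group would stabilize it. The rival pairing would force C4 onto the nitro-bearing carbon and would develop charge on C6. To the forecaster C6 would be a poor place for that charge. The orbital and charge arguments should both point the same way. The forecaster expected that the nitro-bearing carbon at nitrogen path would have the lower barrier.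

What follows is electronic energy at ωB97M-V/def2-TZVP on geometries from B3LYP-D3(BJ)/def2-SVP in the gas phase wherever nothing else is named, with each barrier counted from the separated molecules. The blind forecast that the nitro-bearing carbon at nitrogen path would have the lower barrier does not hold: the barrier in electronic energy above the separated molecules at ωB97M-V/def2-TZVP//B3LYP-D3(BJ)/def2-SVP in the gas phase on the nitro-bearing carbon at nitrogen path, 5.0 kcal/mol, and that on the nitro-bearing carbon at carbon path, 4.9 kcal/mol, are about the same.

Each path reaches its saddle point with the reacting atoms in a ring of five atoms. The distances between the reacting ends come next. One optimised saddle point has lengths of 2.19 Å for C4-C6 and 2.47 Å for N2-C8 at the transition state of the nitro-bearing carbon at nitrogen path, and the other has lengths of 2.33 Å for C4-C8 and 2.29 Å for N2-C6 at the transition state of the nitro-bearing carbon at carbon path. Bond orders are Wiberg bond orders in the IAO basis and charges are IAO charges, at B3LYP-D3(BJ)/def2-SVP. The transition state is early in both paths. Set side by side, the barrier in electronic energy above the separated molecules at ωB97M-V/def2-TZVP//B3LYP-D3(BJ)/def2-SVP in the gas phase of the nitro-bearing carbon at carbon path and that of the nitro-bearing carbon at nitrogen path lie 0.1 kcal/mol apart, which counts as about the same. The nitro-bearing carbon at carbon path and the nitro-bearing carbon at nitrogen path lie too close to name a winner.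

The two paths are about the same in the charge on C4 and the charge on N2, all at the transition state. The alkene carbons are the atoms to compare next. One saddle point carries a charge of -0.13 e on C8 at the transition state of the nitro-bearing carbon at nitrogen path beside a charge of -0.11 e on C6. The other carries a charge of -0.14 e on C8 at the transition state of the nitro-bearing carbon at carbon path beside a charge of -0.08 e on C6. Turning to the two ring products, the reaction energy in electronic energy between the separate, relaxed molecules of the two sides at ωB97M-V/def2-TZVP//B3LYP-D3(BJ)/def2-SVP in the gas phase on the nitro-bearing carbon at nitrogen path, -69.7 kcal/mol, is lower than that on the nitro-bearing carbon at carbon path, -65.5 kcal/mol. One other pair of barriers remains: the barrier in electronic energy above the separated molecules at B3LYP-D3(BJ)/def2-SVP in the gas phase on the nitro-bearing carbon at nitrogen path, 1.6 kcal/mol, and that on the nitro-bearing carbon at carbon path, 2.1 kcal/mol, are about the same.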